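Both reactions start from one frame, seen here in the cyclopropyl member: `C/[C:9](=[N:1]\C1CC1)[N-:8][N+:4]#[C:3]C1CC1>>C[c:9]1[n:1](C2CC2)[c:3](C2CC2)[n:4][n:8]1`. C9 carries a methyl group and a double bond to N1, N1 carries a cyclopropyl ring, and a chain runs from C9 through N8 and N4 to C3. N8 bears the formal negative charge, N4 bears the formal positive charge, and N4 is triply bonded to C3.

The product is a five-membered ring holding three nitrogens. One new bond forms to close it, C3-N1. In the same step N8-C9 gains double-bond character, C3-N4 drops from a triple to a double bond, and C9-N1 drops to a single bond.

The one change sits on C3, an atom that gains a bond in this step. One member has a cyclopropyl group there, and the other has a 3-chlorophenyl group, as in `C/C(=N\C1CC1)[N-][N+]#Cc1cccc(Cl)c1`. What does that swap do to the height of the barrier? Does the new bond stand at another distance at the top of the path? And does the step end at another energy?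

Take the barrier to begin with. What follows is electronic energy at ωB97M-V/def2-TZVP on geometries from B3LYP-D3(BJ)/def2-SVP in the gas phase, with each barrier counted from the reactant at its lowest located minimum, wherever nothing else is named. Going from the cyclopropyl member to the 3-chlorophenyl member raises the barrier in electronic energy above the reactant at its lowest located minimum at ωB97M-V/def2-TZVP//B3LYP-D3(BJ)/def2-SVP in the gas phase by 1.2 kcal/mol, from 2.8 kcal/mol to 4.0 kcal/mol.

The transition state of each member comes next, and the bond to ask about is C3-N1, the one that forms on the atom carrying the change. The optimised structures show a C3-N1 distance of 2.47 Å at the transition state of the cyclopropyl member and a C3-N1 distance of 2.44 Å at the transition state of the 3-chlorophenyl member.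

For any talk of how far a bond has come, the bond orders are of Wiberg's kind, in the IAO basis, at B3LYP-D3(BJ)/def2-SVP. How far along the path does each member stand at that point? The transition state is early in both members.

Where does the step end? The reaction energy in electronic energy between the reactant and the product, each at its lowest located minimum at ωB97M-V/def2-TZVP//B3LYP-D3(BJ)/def2-SVP in the gas phase for the cyclopropyl member, -63.2 kcal/mol, and that for the 3-chlorophenyl member, -63.2 kcal/mol, are about the same.

One last look at the barrier: the barrier in electronic energy above the reactant at its lowest located minimum at B3LYP-D3(BJ)/def2-SVP in the gas phase for the cyclopropyl member, 4.5 kcal/mol, and that for the 3-chlorophenyl member, 4.8 kcal/mol, are about the same.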